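What did the forecaster have to go on, and what was withheld? It had the drawn reaction, `[H]/N=[C:2](/C)[NH2:6].O=[CH:3][NH2:4]>>[H]/N=[CH:2]/C.O=[C:3]=[NH:4].[NH3:6]`, the list of bonds that change, and the method to be used. It had no length, no bond order and no energy. The names come before anything else: partner A is `[NH2:4][CH:3]=O`, which bears H3, C3, N4 and H4, and partner B is `[H]/N=[C:2](/C)[NH2:6]`, which bears C2 and N6.

The drawing alone already says this. H3 leaves C3 and goes to C2, so C3-H3 breaks and C2-H3 forms. H4 leaves N4 and goes to N6, so N4-H4 breaks and N6-H4 forms. C2-N6 breaks, and ammonia departs. The reacting atoms close a ring of six at the transition state.

From there the forecaster reasoned about cost. It reasoned that C2 would be a reluctant place for H3 to land, since two nitrogen atoms were mistakenly thought to feed electron density into it, when only the amino nitrogen does so and the imine nitrogen draws density away. The forecaster argued that the formyl carbon-hydrogen bond should give up its hydrogen unwillingly, because the lone pair on N4 was thought to steady the carbonyl group and to do nothing for the departing hydrogen. It expected the loss of the amino group to be costly as well, with only the arriving proton as compensation. The forecaster concluded that the barrier should lie beyond ordinary thermal reach. It also expected the products to gain nothing over the two conjugated starting molecules, and the forecaster inferred that the saddle point should lie toward the product side. At that point C2-H3 should already be close to bonding distance, and C2-N6 should be considerably stretched.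

What has to be known first is where the atoms stand at the saddle point. Start with the carbon-hydrogen bond that forms. The optimised structure has C2-H3 at 1.34 Å at the transition state, against C2-H3 at 1.11 Å at the product end of the path. The blind forecast of 1.35 Å for C2-H3 at the transition state came out 0.01 Å too long, which counts as a hit.

Next, how far has the amino nitrogen moved away? The bond starts as C2-N6 at 1.40 Å at the reactant end of the path, and the saddle point shows C2-N6 at 1.83 Å at the transition state. On this distance, the forecast of 2.05 Å for C2-N6 came out 0.22 Å too long.

Lengths alone do not say how far each bond has changed, and for that a convention is needed: bond orders are Wiberg bond orders in the IAO basis and charges are IAO charges, at B3LYP-D3(BJ)/def2-SVP. For the transfer of H3, C2-H3 has made 51% of its change in bond order at the transition state, and C3-H3 has made 53% of its change in bond order. For the departing nitrogen, C2-N6 has made 53% of its change in bond order. What of the proton H4? Here N4-H4 has made 80% of its change in bond order, and N6-H4 has made 78% of its change in bond order. Over all five, the several forming and breaking bonds have made 63% of their change in bond order on average. As to the position of the saddle point, the blind forecast that the transition state would be late holds: the saddle point is late.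

What remains is the height, and an energy means nothing until its terms are fixed: what follows is electronic energy at ωB97M-V/def2-TZVP on geometries from B3LYP-D3(BJ)/def2-SVP in the gas phase wherever nothing else is named, with each barrier counted from the complex of the two partners. How much does the answer depend on the functional? The comparison can be made on one set of structures: on the geometries optimised at B3LYP-D3(BJ)/def2-SVP, the saddle point's and those of the minima on both sides, the barrier in electronic energy above the complex of the two partners in the gas phase comes to 69.1 kcal/mol at B3LYP-D3(BJ)/def2-SVP, 77.5 kcal/mol at M06-2X/def2-TZVP and 78.4 kcal/mol at ωB97M-V/def2-TZVP. Concerning the height, the blind forecast of 58.0 kcal/mol for the barrier in electronic energy above the complex of the two partners at ωB97M-V/def2-TZVP//B3LYP-D3(BJ)/def2-SVP in the gas phase came out 20.4 kcal/mol too low.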